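The bonds to be made and broken in `C[C:4]#[C:5]C.C[B:7](C)[Br:3]>>C/[C:4](=[C:5](\C)[Br:3])[B:7](C)C` are these: C4-B7 forms, C5-Br3 forms, and B7-Br3 breaks. As drawn, from left to right, this step is a haloboration of an alkyne, boron and the halogen adding to one side over four centres. The left side holds two molecules. One is the alkyne `C[C:4]#[C:5]C`, a symmetric chain of four carbons whose triple bond joins C4 and C5, each of these two carbons bearing one methyl group. The other is bromodimethylborane, `C[B:7](C)[Br:3]`, in which B7 carries two methyl groups beside Br3. The right side holds one molecule, `C[B:7](C)/[C:4](C)=[C:5](/C)[Br:3]`, an alkene in which C4 bears boron and C5 bears bromine. B7 has exchanged Br3 for C4 as its third neighbour. Between C4 and C5, the triple bond of the alkyne has become a double bond. As drawn, the two methyl groups on C4 and C5 stand cis across that double bond, and B7 and Br3 stand cis as well. Throughout this class two molecules become one; both reaction energies are differences between the separate, relaxed molecules of the two sides, product side less reactant side; the geometries, the harmonic frequencies and the energies all come from one level, B3LYP-D3(BJ)/def2-SVP in the gas phase; each species counts as an ideal gas at 1 atm, 298.15 K. This step's reaction energy is -12.4 kcal/mol in electronic energy and 1.7 kcal/mol in free energy: a correction of +14.1 kcal/mol. By itself the entropy term is +12.5 kcal/mol: of two molecules' translation and rotation only one molecule's is left in the product; the remaining +1.6 kcal/mol of the correction comes from zero-point energy and thermal enthalpy. Across all classes, over 22,021 computed steps in which two molecules become one (none larger than 28 non-hydrogen atoms), the correction has a median of +18.1 kcal/mol, and four in five lie between +16.1 kcal/mol and +19.7 kcal/mol; for a step whose class is not counted, that gives: electronic reaction energy plus 18.1 kcal/mol, margin 2.0 kcal/mol. That count is mostly of cycloadditions, though, and a whole class of any kind can lie outside its margin, often at about 15 kcal/mol. Narrowed to this class (62 counted steps) the median correction is +13.7 kcal/mol and four in five fall between +12.6 kcal/mol and +14.6 kcal/mol; this step's own correction lies inside that range. The class's rule gives a further step's reaction energy in free energy as its electronic reaction energy plus 13.7 kcal/mol, give or take 1.1 kcal/mol, that range's farthest reach from its median; what the margin covers is the correction's spread, not the error of a reaction energy. The coarser rule, worked on this step, gives 5.7 kcal/mol where the calculation has 1.7 kcal/mol: 4.0 kcal/mol apart, outside the coarser rule's margin of 2.0 kcal/mol. The class's rule yields -12.4 kcal/mol plus 13.7 kcal/mol, that is 1.3 kcal/mol, and leaves 0.4 kcal/mol to the computed 1.7 kcal/mol: inside the class's margin of 1.1 kcal/mol; of the two the class's rule lands nearer.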